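`O=[N+]([O-])/[CH:8]=[CH:2]/[CH:9]=[CH2:5].CO/[CH:6]=[CH:1]/C=O`

For the step below, how high is the barrier at each level of theory applied to one set of geometries, and what reaction energy does each level give? The ring of atoms in which the bonds change runs through C5, C9, C2, C8, C6 and C1, six atoms at the saddle point of the reaction `O=[N+]([O-])/[CH:8]=[CH:2]/[CH:9]=[CH2:5].CO/[CH:6]=[CH:1]/C=O>>CO[C@H:6]1[C@H:8]([N+](=O)[O-])[CH:2]=[CH:9][CH2:5][C@@H:1]1C=O`. The step drawn here, read from left to right, is a Diels-Alder reaction.

In `[CH2:5]=[CH:9]/[CH:2]=[CH:8]/[N+](=O)[O-]`, C8 carries the nitro group and C5 is a methylene end; in `CO/[CH:6]=[CH:1]/C=O`, C6 carries the methoxy group and C1 the formyl group. C5-C1 and C8-C6 are the two new bonds. C2-C8, C5-C9 and C1-C6 each drop to a single bond, and C9-C2 rises to a double bond. The saddle point is endo, with the formyl group as the reference group, and s-cis.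

The saddle point and the minima on both sides were optimised at B3LYP-D3(BJ)/def2-SVP. Each of the other levels is a single point on those geometries. How high does the saddle point stand at the geometry's own level? How far from that value does each single point lie, and what reaction energy comes with it?

For the energies, what follows is electronic energy at B3LYP-D3(BJ)/def2-SVP in the gas phase, with each barrier counted from the separated molecules, wherever nothing else is named. The optimised saddle point carries a barrier of 13.5 kcal/mol above the separated molecules, in electronic energy at B3LYP-D3(BJ)/def2-SVP in the gas phase. The step as a whole comes to a reaction energy of -34.5 kcal/mol between the separate, relaxed molecules of the two sides, in electronic energy at B3LYP-D3(BJ)/def2-SVP in the gas phase.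

Two of the remaining levels share a basis set, and they come next, one after the other. The first of them gives a barrier of 18.5 kcal/mol above the separated molecules, in electronic energy at M06-2X/6-311+G(d,p)//B3LYP-D3(BJ)/def2-SVP in the gas phase. Between the two ends of the step it has a reaction energy of -38.3 kcal/mol between the separate, relaxed molecules of the two sides, in electronic energy at M06-2X/6-311+G(d,p)//B3LYP-D3(BJ)/def2-SVP in the gas phase. In electronic energy in the gas phase, the change from B3LYP-D3(BJ)/def2-SVP to M06-2X/6-311+G(d,p)//B3LYP-D3(BJ)/def2-SVP raises the barrier, counted from the separated molecules, by 5.0 kcal/mol.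

The second of the pair yields a barrier of 21.2 kcal/mol above the separated molecules, in electronic energy at ωB97X-D/6-311+G(d,p)//B3LYP-D3(BJ)/def2-SVP in the gas phase. For the whole step the calculation then has a reaction energy of -37.4 kcal/mol between the separate, relaxed molecules of the two sides, in electronic energy at ωB97X-D/6-311+G(d,p)//B3LYP-D3(BJ)/def2-SVP in the gas phase. In electronic energy in the gas phase, the change from B3LYP-D3(BJ)/def2-SVP to ωB97X-D/6-311+G(d,p)//B3LYP-D3(BJ)/def2-SVP raises the barrier, counted from the separated molecules, by 7.7 kcal/mol.

Last comes the level with a basis set of its own, which has a barrier of 17.0 kcal/mol above the separated molecules, in electronic energy at PBE0-D3(BJ)/def2-TZVP//B3LYP-D3(BJ)/def2-SVP in the gas phase. Over the full step there stands a reaction energy of -36.3 kcal/mol between the separate, relaxed molecules of the two sides, in electronic energy at PBE0-D3(BJ)/def2-TZVP//B3LYP-D3(BJ)/def2-SVP in the gas phase. In electronic energy in the gas phase, the change from B3LYP-D3(BJ)/def2-SVP to PBE0-D3(BJ)/def2-TZVP//B3LYP-D3(BJ)/def2-SVP raises the barrier, counted from the separated molecules, by 3.5 kcal/mol.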